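Start with the groups around the reacting atoms in `C1CCC(/[C:7]([CH3:8])=[CH:3]/[CH:4]=[O:1])C1>>C1CCC([C:7](=[CH2:8])/[CH:3]=[CH:4]\[OH:1])C1`. C8 is a methyl group on C7, and H8 is one of its three hydrogens. C7 also carries a cyclopentyl group and is joined by a double bond to C3. C3 has one hydrogen and links on to C4, the aldehyde carbon, which has one hydrogen of its own and the oxygen O1. On the right-hand side, C8 has become a methylene end on C7, and O1 carries the former H8 as a hydroxyl group. So the drawing asks for this: the H8-C8 bond breaks and the H8-O1 bond forms. Along the chain, C8-C7 rises to a double bond, C7-C3 drops to a single bond, C3-C4 rises to a double bond and C4-O1 drops to a single bond. The step drawn here, read from left to right, is a [1,5] sigmatropic shift of hydrogen from a methyl group, cis to the carbonyl group, to the oxygen of an enone or enal, giving a dienol.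

The saddle point and the minima on both sides were optimised at B3LYP-D3(BJ)/def2-SVP, and every other level in this account is a single point on those geometries. Two things stay open. How high is the barrier for carrying H8 across to O1, and how far does that number differ from one level to another? And how does the product stand against the reactant at each level? What follows is electronic energy at B3LYP-D3(BJ)/def2-SVP in the gas phase wherever nothing else is named, with each barrier counted from the reactant at its lowest located minimum.

One level keeps the name of the functional and changes the basis set. In electronic energy in the gas phase, the change from B3LYP-D3(BJ)/def2-SVP to B3LYP-D3(BJ)/6-31G(d)//B3LYP-D3(BJ)/def2-SVP raises the barrier, counted from the reactant at its lowest located minimum, by 3.4 kcal/mol. Two levels then change functional and basis set at once, and these two share a basis set. In electronic energy in the gas phase, the change from B3LYP-D3(BJ)/def2-SVP to M06-2X/def2-TZVP//B3LYP-D3(BJ)/def2-SVP raises the barrier, counted from the reactant at its lowest located minimum, by 2.2 kcal/mol. In electronic energy in the gas phase, the change from B3LYP-D3(BJ)/def2-SVP to PBE0-D3(BJ)/def2-TZVP//B3LYP-D3(BJ)/def2-SVP lowers the barrier, counted from the reactant at its lowest located minimum, by 1.4 kcal/mol.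

Now the barriers themselves, in the same order. The saddle point for moving H8 across to O1 stands at a barrier of 27.9 kcal/mol in electronic energy above the reactant at its lowest located minimum at B3LYP-D3(BJ)/def2-SVP in the gas phase. For the single points, the calculation finds a barrier of 31.3 kcal/mol in electronic energy above the reactant at its lowest located minimum at B3LYP-D3(BJ)/6-31G(d)//B3LYP-D3(BJ)/def2-SVP in the gas phase. Next comes a barrier of 30.1 kcal/mol in electronic energy above the reactant at its lowest located minimum at M06-2X/def2-TZVP//B3LYP-D3(BJ)/def2-SVP in the gas phase. The remaining single point gives a barrier of 26.5 kcal/mol in electronic energy above the reactant at its lowest located minimum at PBE0-D3(BJ)/def2-TZVP//B3LYP-D3(BJ)/def2-SVP in the gas phase.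

That leaves the two end points, the enal `C/C(=C\C=O)C1CCCC1` and the dienol `C=C(/C=C\O)C1CCCC1`. The step carries a 10.8 kcal/mol reaction energy in electronic energy between the reactant and the product, each at its lowest located minimum at B3LYP-D3(BJ)/def2-SVP in the gas phase. The single points, in the same order, open with a 15.0 kcal/mol reaction energy in electronic energy between the reactant and the product, each at its lowest located minimum at B3LYP-D3(BJ)/6-31G(d)//B3LYP-D3(BJ)/def2-SVP in the gas phase. Next comes an 8.0 kcal/mol reaction energy in electronic energy between the reactant and the product, each at its lowest located minimum at M06-2X/def2-TZVP//B3LYP-D3(BJ)/def2-SVP in the gas phase. The remaining single point gives a 9.2 kcal/mol reaction energy in electronic energy between the reactant and the product, each at its lowest located minimum at PBE0-D3(BJ)/def2-TZVP//B3LYP-D3(BJ)/def2-SVP in the gas phase.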